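`[CH3:7][OH:3].COC(OC)[C:8](C1CC1)=[O:9]`

Read as drawn, the carbonyl carbon C8 of the ketone `COC(OC)[C:8](=[O:9])C1CC1` carries two carbon groups: a cyclopropyl group and a dimethoxymethyl group, whose own carbon is attached to C8 and bears two methoxy groups and one hydrogen. The carbonyl oxygen O9 is bonded to C8 alone. The second molecule is methanol, `[CH3:7][OH:3]`. Its carbon C7 carries three hydrogens, H7 among them, and apart from these hydrogens C7 bears only O3. The oxygen O3 carries H3. The whole reaction as drawn is `[CH3:7][OH:3].COC(OC)[C:8](C1CC1)=[O:9]>>[CH2:7]=[O:3].COC(OC)[C@H:8](C1CC1)[OH:9]`. As drawn, from left to right, this step is an uncatalysed transfer of two hydrogens from an alcohol to a carbonyl group.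

Four bonds to hydrogen make up the step. Two break, H7-C7 and O3-H3, and two form, H7-C8 and H3-O9. H7 passes from carbon to carbon, from C7 to C8, and H3 passes from oxygen to oxygen, from O3 to O9. Both hydrogens leave methanol, and both arrive on the carbonyl group of the ketone, one on each of its two atoms.

The drawn products show what this does to the two carbon-oxygen bonds. C7-O3 rises to a double bond, and C8-O9 drops to a single bond. Methanol becomes formaldehyde, `[CH2:7]=[O:3]`, a methylene end double-bonded to O3, and C7 keeps the two hydrogens that carry no label. The ketone becomes the secondary alcohol `COC(OC)[C@@H:8]([OH:9])C1CC1`. In the ketone C8 has three neighbours; in the alcohol it has four different ones: H7, the hydroxyl oxygen O9, the cyclopropyl group and the dimethoxymethyl group. The alcohol is drawn with a defined configuration at C8.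

The cyclopropyl group and the dimethoxymethyl group stand unchanged on both sides of the arrow, each still attached to C8. C7 stays joined to O3, and C8 stays joined to O9. H3 and H7 are the only atoms that change partners, and the step begins and ends with two separate molecules.

Energies are electronic, at B3LYP-D3(BJ)/def2-SVP in the gas phase, counted from the complex of the two partners; how far a bond has come means the share made of its change in Wiberg bond order between the path's two ends. The barrier comes to 32.1 kcal/mol, the reaction energy to +11.4 kcal/mol. The saddle point has H7-C8 at 1.33 Å (bond order 0.46), H3-O9 at 1.15 Å (bond order 0.48), H7-C7 at 1.34 Å (bond order 0.46) and O3-H3 at 1.23 Å (bond order 0.39). On the mean the four forming and breaking bonds have come 53% of their way at the saddle point; the 133 steps of its class computed alike show a median of 51%, eight of ten between 48% and 53%: this step lies at the upper edge of that span, within a point of its end. Of these steps the half with a reaction energy of +6.0 kcal/mol or under has its saddle points at a median of 50%, the other half at 52%: in this class the bonds have come less far at the saddle points of the less uphill steps; this step is of the more uphill half. Three classes computed alike, in the order of their median reaction energies, each with that median and with the median of how far the bonds have come at its saddle points: 80 steps of the kind an oxidation of a sulfide or thiophene at sulfur by a peracid: -41.9 kcal/mol, 26%; 237 steps of the kind a four-electron ring opening of a 2H-oxete: -27.4 kcal/mol, 49%; this step's own class, 133 steps: +6.0 kcal/mol, 51%. Within 3 points of the median of this step's class: there lie eight of ten or more of its steps, and so much a next step of the class has to allow for; less far the less uphill that next step is. At the more reliable ωB97M-V/def2-TZVP the median reaction energy for the oxidation of a sulfide or thiophene at sulfur by a peracid would be about -52 kcal/mol in place of -41.9 kcal/mol.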